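Two methyl groups and one hydrogen sit on the boron atom, and a methylene group bearing an aryl ring sits next to the carbonyl carbon, in the reaction `C[BH-:1](C)[O+:9]=[CH:4]Cc1cccc(C(F)(F)F)c1>>C[B:1](C)[O:9][CH2:4]Cc1cccc(C(F)(F)F)c1`. The step drawn here, read from left to right, is a hydride shift from boron to carbon in the Lewis adduct of a borane and a carbonyl compound. The reactant is a single molecule, in which the borane is attached through O9 to an aldehyde. B1 carries four substituents, namely two methyl groups, H1 and O9, and the formal negative charge is drawn on this atom. O9 carries the formal positive charge; it is bonded to B1 on one side and doubly bonded to C4 on the other. C4 is the aldehyde carbon, and it bears one hydrogen of its own and the methylene group. That methylene group links C4 to a six-membered benzene ring, on which the trifluoromethyl group stands meta to the point of attachment. The aryl ring, the trifluoromethyl group and the methyl groups on boron keep all their drawn bonds. B1 and C4 are bonded to each other in neither structure, and O9 stands between them. H1 passes from one neighbour of O9 to the other. The B1-H1 bond breaks, and the new H1-C4 bond forms. C4-O9 drops to a single bond. B1-O9 is drawn as a single bond on both sides. In the uncharged product, C4 is a methylene carbon carrying the former H1 beside its original hydrogen, and B1 bears three substituents, two methyl groups and O9. The geometries come from B3LYP-D3(BJ)/def2-SVP; the barriers, electronic energies in the gas phase, count from the reactant at its lowest located minimum. The barrier of this step: 10.6 kcal/mol at M06-2X/def2-TZVP; 10.7 kcal/mol at ωB97M-V/def2-TZVP; the move, +0.1 kcal/mol. Over 30 steps of the class, computed alike, that change has a median of +0.1 kcal/mol; its middle eight tenths run from -0.2 kcal/mol to +0.5 kcal/mol: this step lies inside that span. The class's median move, +0.1 kcal/mol, is small: what counts on a next step of this class computed alike is the allowance: the barrier at M06-2X/def2-TZVP with the median added came within 0.4 kcal/mol of the barrier at ωB97M-V/def2-TZVP in eight of ten or more of these steps. On this step itself 10.6 kcal/mol with the median added gives 10.7 kcal/mol, 0.0 kcal/mol from the 10.7 kcal/mol at ωB97M-V/def2-TZVP: within that allowance.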